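Question: for the cleavage of the trioxolane `CCO[C@]1(C)COOO1` into `C=O` and `CCO/C(C)=[O+]/[O-]`, how does the barrier of the one located saddle point depend on the level at which its energy is evaluated?

Answer. Start from the structures as drawn, with the labels of `CCO[C@@:8]1(C)[O:3][O:4][O:7][CH2:9]1>>[O:7]=[CH2:9].CCO/[C:8](C)=[O+:3]/[O-:4]`. The reactant is a five-membered ring made of C8, O3, O4, O7 and C9, with three oxygen atoms in a row. C8 carries an ethoxy group and a methyl group beside its two ring bonds. C9 is a methylene group bonded to O7. To reach the two products the ring must open at two places: C8-C9 breaks and O4-O7 breaks. What remains on one side is O7 with C9, where O7-C9 rises to a double bond and formaldehyde is released. On the other side C8 keeps its ethoxy and methyl groups, and C8-O3 gains double-bond character. In that fragment O3 is drawn with a positive formal charge and the terminal O4 with a negative one.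

The saddle point and the minima on both sides were optimised at B3LYP-D3(BJ)/def2-SVP; the other levels are single points on those structures. How high is the climb, and what does each of the other levels do to it? An energy convention is needed here: what follows is electronic energy at B3LYP-D3(BJ)/def2-SVP in the gas phase wherever nothing else is named, with each barrier counted from the reactant at its lowest located minimum.

The shifts come before the barriers themselves. Keeping to the name of the geometry's own level and exchanging only the basis set, in electronic energy in the gas phase, the change from B3LYP-D3(BJ)/def2-SVP to B3LYP-D3(BJ)/def2-TZVP//B3LYP-D3(BJ)/def2-SVP raises the barrier, counted from the reactant at its lowest located minimum, by 1.2 kcal/mol. For the remaining level, in electronic energy in the gas phase, the change from B3LYP-D3(BJ)/def2-SVP to ωB97X-D/def2-SVP//B3LYP-D3(BJ)/def2-SVP raises the barrier, counted from the reactant at its lowest located minimum, by 5.8 kcal/mol.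

With the levels in that same order, the barrier in electronic energy above the reactant at its lowest located minimum in the gas phase, always with the saddle point and the minima on both sides as optimised at B3LYP-D3(BJ)/def2-SVP, comes to 14.9 kcal/mol at B3LYP-D3(BJ)/def2-SVP, 16.1 kcal/mol at B3LYP-D3(BJ)/def2-TZVP and 20.7 kcal/mol at ωB97X-D/def2-SVP.

What of the energy balance of the step? In the geometry's own description the cleavage has a reaction energy of -5.1 kcal/mol in electronic energy between the separate, relaxed molecules of the two sides at B3LYP-D3(BJ)/def2-SVP in the gas phase. The calculation then finds a reaction energy of -11.0 kcal/mol in electronic energy between the separate, relaxed molecules of the two sides at B3LYP-D3(BJ)/def2-TZVP//B3LYP-D3(BJ)/def2-SVP in the gas phase. The third evaluation yields a reaction energy of -2.5 kcal/mol in electronic energy between the separate, relaxed molecules of the two sides at ωB97X-D/def2-SVP//B3LYP-D3(BJ)/def2-SVP in the gas phase.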